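The ring of atoms in which the bonds change in `c1ccc(S[C:8]([CH:4]=[CH2:3])=[CH2:2])cc1.N#C[C:5]#[CH:7]>>N#C[C:5]1=[CH:7][CH2:3][CH:4]=[C:8](Sc2ccccc2)[CH2:2]1` has six members at the saddle point: C2, C8, C4, C3, C7 and C5. The step drawn here, read from left to right, is a Diels-Alder reaction with an alkyne as the dienophile.

Reading the drawing as a synthetic chemist, I start with what each partner brings. `[CH2:3]=[CH:4][C:8](=[CH2:2])Sc1ccccc1` supplies the four-carbon chain C2, C8, C4, C3, with the sulfur and its phenyl ring attached at C8. `[CH:7]#[C:5]C#N` supplies the triple bond C5-C7, with the cyano group on C5. The new bonds are C3-C7 and C2-C5. C4-C8 rises to a double bond, while C3-C4 and C8-C2 each drop to a single bond. C7-C5 drops from a triple to a double bond. In the product, C2 and C3 are ring methylene carbons, and the sulfur and the cyano group remain on their original carbons.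

The saddle point and the minima on both sides were optimised at B3LYP-D3(BJ)/def2-SVP in the gas phase. Those structures were then used for single points at B3LYP-D3(BJ)/def2-TZVP and M06-2X/def2-TZVP. A barrier quoted in a paper always belongs to some level, so the practical questions are plain ones. What does each of these two levels do to this barrier? And how high is the barrier at each level?

For the energies that follow, unless something else is named, an energy here is an electronic energy at B3LYP-D3(BJ)/def2-SVP in the gas phase and a barrier is counted from the separated molecules. Take the basis set change on the same functional to begin with: in electronic energy in the gas phase, the change from B3LYP-D3(BJ)/def2-SVP to B3LYP-D3(BJ)/def2-TZVP//B3LYP-D3(BJ)/def2-SVP raises the barrier, counted from the separated molecules, by 2.2 kcal/mol. Now the second single-point level: in electronic energy in the gas phase, the change from B3LYP-D3(BJ)/def2-SVP to M06-2X/def2-TZVP//B3LYP-D3(BJ)/def2-SVP raises the barrier, counted from the separated molecules, by 6.0 kcal/mol.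

What are the barriers themselves? With the saddle point and the minima on both sides kept as optimised at B3LYP-D3(BJ)/def2-SVP, the barrier in electronic energy above the separated molecules in the gas phase comes to 12.2 kcal/mol at B3LYP-D3(BJ)/def2-SVP, 14.4 kcal/mol at B3LYP-D3(BJ)/def2-TZVP and 18.2 kcal/mol at M06-2X/def2-TZVP.

What separates the two sides of the drawn reaction, with `N#CC1=CCC=C(Sc2ccccc2)C1` on the right? The calculation puts the step at a -70.0 kcal/mol reaction energy at B3LYP-D3(BJ)/def2-SVP in the gas phase, in electronic energy, between the separate, relaxed molecules of the two sides. Next comes a -63.7 kcal/mol reaction energy at B3LYP-D3(BJ)/def2-TZVP//B3LYP-D3(BJ)/def2-SVP in the gas phase, in electronic energy, between the separate, relaxed molecules of the two sides. The third entry is a -66.9 kcal/mol reaction energy at M06-2X/def2-TZVP//B3LYP-D3(BJ)/def2-SVP in the gas phase, in electronic energy, between the separate, relaxed molecules of the two sides.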